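`C[S@@:3]([CH2:4][C:8](Cl)=[CH2:2])=[N:6]C(=O)c1ccc(C(F)(F)F)cc1`

S3 carries a methyl group, the methylene carbon C4 and a double bond to N6. N6 bears a benzoyl group, and the ring of that group has a trifluoromethyl group at the para position. C4 is joined to C8, which carries a chlorine atom and a double bond to the terminal methylene carbon C2. S3 is drawn as a stereocentre. The reaction as drawn is `C[S@@:3]([CH2:4][C:8](Cl)=[CH2:2])=[N:6]C(=O)c1ccc(C(F)(F)F)cc1>>C[S:3][N:6](C(=O)c1ccc(C(F)(F)F)cc1)[CH2:2][C:8](Cl)=[CH2:4]`.

As drawn, from left to right, this step is a [2,3] rearrangement of an allyl sulfilimine to an N-allyl sulfenamide.

Comparing the two sides, C2-N6 forms and C4-S3 breaks. C8-C4 rises to a double bond, and C2-C8 and S3-N6 each drop to a single bond. The methyl group stays on S3, the benzoyl group stays on N6 and the chlorine atom stays on C8. N6 ends up with three substituents: S3, C2 and the benzoyl carbon. C4 becomes the terminal methylene carbon of the alkene, and C2 becomes the methylene carbon on nitrogen. The atoms C2, C8, C4, S3 and N6 make up the chain in which all of this happens, and the two ends of that chain, C2 and N6, are the atoms that become bonded.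

Two conventions come in here. Here the level is B3LYP-D3(BJ)/def2-SVP in the gas phase, energies are told in electronic energy and a barrier is measured from the minimum at the reactant end of the path, save where something else is named. Also, by bond order is meant the Wiberg bond order in the IAO basis.

Along the path, the atoms to watch are those of the bond that forms and those of the bond that breaks. Look at C2, N6, C4 and S3: at 3% of the stretch of the path in which the bonds change, the electronic energy at B3LYP-D3(BJ)/def2-SVP in the gas phase is 10.8 kcal/mol above the minimum at the reactant end of the path, with C2-N6 at 2.91 Å (bond order 0.02), C4-S3 at 1.97 Å (0.77).

Where does the transition state lie? The transition state lies at 47% of the stretch of the path in which the bonds change.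

How high does the path climb? The profile along this path has a 17.5 kcal/mol barrier at B3LYP-D3(BJ)/def2-SVP in the gas phase, in electronic energy, above the minimum at the reactant end of the path. Beside it stands a 28.0 kcal/mol barrier at ωB97M-V/def2-TZVP//B3LYP-D3(BJ)/def2-SVP in the gas phase, in electronic energy, above the minimum at the reactant end of the path.

How far have the bonds moved at the transition state? At the transition state the two forming and breaking bonds stand, on average, at 39% of their change in bond order; under 40% counts as early and over 60% as late, so it is early; the per cent of the stretch measures something else, the place on the way.

Do C2-N6 and C4-S3 change together, or one after the other? Along the path C2-N6 lags behind C4-S3. C4-S3 reaches half of its change at 45% of the stretch of the path in which the bonds change, while C2-N6 reaches half of its change at 66% of that stretch. Along the path the bonds change in one stage.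

The same four atoms, C2, N6, C4 and S3, now come back into view. Look at them again: at 74% of the stretch of the path in which the bonds change, the electronic energy at B3LYP-D3(BJ)/def2-SVP in the gas phase is 10.8 kcal/mol above the minimum at the reactant end of the path, with C2-N6 at 1.89 Å (bond order 0.63), C4-S3 at 2.67 Å (0.16).

At 74% of that stretch the path is not yet at its end: the energy there lies 30.4 kcal/mol above the minimum at the product end of the path. The step as a whole comes out with a reaction energy of -19.6 kcal/mol at B3LYP-D3(BJ)/def2-SVP in the gas phase, in electronic energy, between the minima at the two ends of the path. Oxidised sulfur needs a larger basis than def2-SVP. B3LYP-D3(BJ)/def2-SVP puts this step's reaction energy too low: on the same geometries ωB97M-V/def2-TZVP gives -12.8 kcal/mol.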